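`COc1ccc([N+:4]([BH3-:9])=[CH2:7])cc1>>COc1ccc([N:4]([BH2:9])[CH3:7])cc1`

`C1CC([N+:4]([BH3-:9])=[CH2:7])C1>>C1CC([N:4]([BH2:9])[CH3:7])C1`

The pair shown is made of two reactions of a single class: each time, from left to right as drawn, a hydride shift from boron to carbon in the Lewis adduct of a borane and an imine.

Only the group on N4 differs: a 4-methoxyphenyl group in the 4-methoxyphenyl member, a cyclobutyl group in the cyclobutyl member. Left-hand side, both members: the adduct, with N4 doubly bonded to the methylene carbon C7 and singly bonded to B9, a boron carrying three hydrogens, one of them H9. Formal charges are drawn there, plus on N4 and minus on B9. Right-hand side, both members: a neutral molecule, with B9 carrying two hydrogens and C7 now a methyl carbon. New on this side is H9-C7. Gone is B9-H9. C7-N4 drops to a single bond. The changed group sits on N4 on both sides, so it stands directly on an atom whose bonds change: its attachment carbon is bonded to N4, two bonds from C7 and from B9, and three bonds from H9. The cyclobutyl group is a four-carbon ring. The 4-methoxyphenyl group is a six-carbon ring, and its methoxy group stands para to the attachment carbon, further off from the changing bonds.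

The same structures, those optimised at B3LYP-D3(BJ)/def2-SVP, are used at both levels; a reaction energy is, for both members, the difference between the reactant and the product, each at its lowest located minimum, left-hand side subtracted from right-hand side; lower means further towards the negative; at 1.0 kcal/mol or less apart, two reaction energies are too close to call; only the level changes; the reaction energies stay electronic and in the gas phase.

For the reaction energy at B3LYP-D3(BJ)/def2-SVP the calculation returns -30.4 kcal/mol for the 4-methoxyphenyl member and -29.4 kcal/mol for the cyclobutyl member; with a difference of 1.0 kcal/mol no lower member is named.

The 4-methoxyphenyl member has a reaction energy of -31.0 kcal/mol at ωB97M-V/def2-TZVP, the cyclobutyl member one of -29.6 kcal/mol; the 4-methoxyphenyl member's reaction energy is the lower of the two, by 1.4 kcal/mol.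

On paper, the cyclobutyl member's reaction forwards and the 4-methoxyphenyl member's backwards add up to an exchange, whose energy is the cyclobutyl member's reaction energy less the 4-methoxyphenyl member's.

Putting ωB97M-V/def2-TZVP in place of B3LYP-D3(BJ)/def2-SVP shifts the 4-methoxyphenyl member's reaction energy by -0.6 kcal/mol and the cyclobutyl member's by -0.2 kcal/mol: the difference goes from +1.0 kcal/mol to +1.4 kcal/mol, a change of 0.4 kcal/mol.

The count for this class covers 115 pairs built from 80 reactions: a reaction energy shifts by 0.3 kcal/mol in the median, a difference by 0.3 kcal/mol (sizes only); eight in ten differences change by 0.6 kcal/mol at most; a lower member can be named at B3LYP-D3(BJ)/def2-SVP in 79 pairs: at ωB97M-V/def2-TZVP the same member is lower in 74, the other in none, and the call is too close in 5; this pair is one of the pairs counted for the class.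

If a further pair from the class is to be judged, carry the difference at B3LYP-D3(BJ)/def2-SVP over unchanged; eight times out of ten the difference at ωB97M-V/def2-TZVP lies within 0.6 kcal/mol of that; in 74 of the 79 ranked pairs the lower member stays the same; single reaction energies are shifted no more than differences in this class: 0.3 kcal/mol against 0.3 kcal/mol in the median; agreement between the two settings is counted; the accuracy of either level is a separate matter.

For this pair the rule is off by 0.4 kcal/mol, a miss within the 0.6 kcal/mol that covers eight pairs in ten; at B3LYP-D3(BJ)/def2-SVP no lower member can be named, while at ωB97M-V/def2-TZVP the 4-methoxyphenyl member lies lower.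

How often such an estimate holds was counted on some computed cases of the class; for further cases it may hold less often.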